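The reactant `C/[C:2]([CH2:1][CH3:8])=[NH+:6]/[C-:9](C)C` carries its formal charges side by side: N6 is drawn positive and doubly bonded to C2, and C9, drawn negative, is bonded to N6 and bears two methyl groups. On the other side of the double bond, C2 holds a methyl group and the methylene carbon C1, and C1 holds the methyl carbon C8. The product `C[C:2](=[CH2:1])[NH:6][C:9](C)(C)[CH3:8]` has no formal charges. In it C8 sits on C9, which now has three methyl groups and the nitrogen, while C1 has become a terminal methylene carbon.

Setting the two drawings side by side gives the list of changes. C8-C1 breaks. C9-C8 forms. C2-C1 rises to a double bond. The drawn double bond between C2 and N6 becomes a single bond, and nitrogen keeps its hydrogen. The atoms C8, C1, C2, N6 and C9 make up a ring of five at the transition state, with the methyl carbon bridging its old partner and its new one.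

What would one make of this from the drawings alone? The forecaster reasoned that the lone pair on the negative carbon next to a positive nitrogen should want to be used in a new sigma bond. It thought that the shift of the methyl group would cancel both charges at a stroke, and that the product should be much more stable than the reactant. The forecaster judged that six electrons moving round five atoms would be an electronically easy arrangement. The forecaster expected the two methyl groups on the receiving carbon to add something to the barrier, but it reasoned that the cancelling of charge would count for more. The forecaster concluded that the barrier would be one of ordinary height. The forecaster pictured the old bond to the methyl as stretched and the new one as longer still, because it thought the pull toward the product should let the saddle point come before the new bond has developed. The forecaster expected the breaking bond to be further along than the forming one.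

Now the geometry of the saddle point, where the calculation gives 2.18 Å for C8-C1 and 2.41 Å for C9-C8 at the transition state. On the breaking bond: the forecast of 2.15 Å for C8-C1 is 0.03 Å shorter than the calculated value and counts as a hit. On the forming bond: the forecast of 2.30 Å for C9-C8 is 0.11 Å shorter than the calculated value and counts as a hit.

How far has each bond changed in electronic terms? A word on terms: by bond order is meant the Wiberg bond order in the IAO basis, by charge the IAO charge, at B3LYP-D3(BJ)/def2-SVP on the data set's geometries. The calculation gives C8-C1 with a bond order of 0.49 at the transition state and C9-C8 with a bond order of 0.40. As shares of the whole change, C8-C1 has made 52% of its change in bond order, and C9-C8 has made 39% of its change in bond order. On the comparison of the two bonds: the blind forecast that C8-C1 would be further along than C9-C8 at the transition state has the numbers leaning in its favour: they put C8-C1 ahead, though not by enough on every measure for a firm call. Over both bonds, the two forming and breaking bonds have made 46% of their change in bond order on average at the transition state, and the transition state is central. The frame of the ring has changed as well, and the calculation gives C2-C1 with a bond order of 1.44 at the transition state and C9-N6 with a bond order of 1.23. Where does the charge sit while the methyl group hangs between two carbons? The calculation puts a charge of -0.47 e on C8, alongside a charge of -0.30 e on C1 and a charge of 0.06 e on C9.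

That leaves the energies, and a convention for them: what follows is electronic energy at B3LYP-D3/TZVP in the gas phase wherever nothing else is named, with each barrier counted from the reactant as the data set optimised it on its own. Bond orders and charges are ours, at B3LYP-D3(BJ)/def2-SVP on the geometries of the RGD1 data set; the energies are that set's own, at B3LYP-D3/TZVP; the set assigned the saddle point to this reaction with a trained classifier, and it reports no path followed from it at a DFT level. The data set lists this step in the opposite direction: the side told here as the reactant is the one that it lists as the product, and the barrier told here is counted from the data set's own energies of the saddle point and of that side.

For the shift of the methyl group the calculation gives a 42.6 kcal/mol barrier in electronic energy at B3LYP-D3/TZVP in the gas phase (above the reactant as the data set optimised it on its own). On the barrier: the blind forecast of 18.0 kcal/mol for the barrier in electronic energy at B3LYP-D3/TZVP in the gas phase (above the reactant as the data set optimised it on its own) lies 24.6 kcal/mol under the calculated value. Between the charged reactant and the neutral product the calculation finds a reaction energy in electronic energy at B3LYP-D3/TZVP in the gas phase (between the molecules of the two sides, each as the data set optimised it on its own) that comes to -33.4 kcal/mol. For the way back, the calculation gives a reverse barrier of 76.0 kcal/mol in electronic energy at B3LYP-D3/TZVP in the gas phase (above the product as the data set optimised it on its own).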